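What sits on the reacting atoms of `CCC(=O)[N:1]=[S@@:2](C)[CH2:7][CH:9]=[C:4](C)C>>CCC(=O)[N:1]([S:2]C)[C:4](C)(C)[CH:9]=[CH2:7]`? N1 bears the propanoyl group and is drawn double-bonded to S2. S2 carries a methyl group and the methylene carbon C7. C7 is joined to C9, which has one hydrogen and is drawn double-bonded to C4. C4 bears two methyl groups.

As drawn, from left to right, this step is a [2,3] rearrangement of an allyl sulfilimine to an N-allyl sulfenamide.

What has to change? C4-N1 forms and C7-S2 breaks, C9-C7 rises to a double bond and C4-C9 drops to a single bond.

What could the structures alone say about the energy of this change? The forecaster reasoned that the polarised sulfur-nitrogen linkage would give way to an ordinary single bond at divalent sulfur. It reasoned that a weak sulfur-carbon bond would be traded for a strong carbon-nitrogen bond. The forecaster expected the acyl group on N1 to shrink that gain, since it would already spread the nitrogen charge in the reactant. A terminal alkene in place of a trisubstituted one should cost some stabilisation. The new bond at a fully substituted carbon should cost a little more. The forecaster concluded that the reaction should still run clearly downhill.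

The forecaster thought the well-aligned cyclic arrangement should make the step easy. It expected the two methyl groups on C4 to raise the barrier somewhat, and it expected the acyl group to lower the nucleophilicity of N1 slightly.

But a barrier of what, counted from where? Unless something else is named, barriers are counted from the reactant at its lowest located minimum and given in electronic energy, in the gas phase, at ωB97M-V/def2-TZVP//B3LYP-D3(BJ)/def2-SVP. The calculation finds a barrier of 25.9 kcal/mol at ωB97M-V/def2-TZVP//B3LYP-D3(BJ)/def2-SVP in the gas phase, in electronic energy, above the reactant at its lowest located minimum. The blind forecast of 21.0 kcal/mol for the barrier in electronic energy above the reactant at its lowest located minimum at ωB97M-V/def2-TZVP//B3LYP-D3(BJ)/def2-SVP in the gas phase turned out 4.9 kcal/mol too low.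

Is that figure tied to the bare electronic energy? Once zero-point energy enters, the saddle point stands at a barrier of 25.0 kcal/mol at ωB97M-V/def2-TZVP//B3LYP-D3(BJ)/def2-SVP in the gas phase, in electronic energy with zero-point energy, above the reactant at its lowest located minimum. The enthalpy of activation is the difference in enthalpy between the saddle point and the reactant, with zero-point and thermal energy included and entropy left out. Here that quantity comes to a barrier of 24.6 kcal/mol at ωB97M-V/def2-TZVP//B3LYP-D3(BJ)/def2-SVP in the gas phase, in enthalpy, above the reactant at its lowest located minimum. On the geometry's own level, the barrier, counted from the reactant at its lowest located minimum, falls by 1.3 kcal/mol when enthalpy takes the place of electronic energy at B3LYP-D3(BJ)/def2-SVP in the gas phase.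

What of free energy? Next comes a barrier of 26.4 kcal/mol at ωB97M-V/def2-TZVP//B3LYP-D3(BJ)/def2-SVP in the gas phase, in free energy (harmonic, 1 atm), above the reactant at its lowest located minimum. Treating the low modes after Grimme yields a barrier of 25.8 kcal/mol at ωB97M-V/def2-TZVP//B3LYP-D3(BJ)/def2-SVP in the gas phase, in free energy (low modes after Grimme, 1 atm), above the reactant at its lowest located minimum. And the standard state? The harmonic value stands as a barrier of 26.4 kcal/mol at ωB97M-V/def2-TZVP//B3LYP-D3(BJ)/def2-SVP in the gas phase, in free energy (harmonic, 1 M), above the reactant at its lowest located minimum. The low-mode value stands as a barrier of 25.8 kcal/mol at ωB97M-V/def2-TZVP//B3LYP-D3(BJ)/def2-SVP in the gas phase, in free energy (low modes after Grimme, 1 M), above the reactant at its lowest located minimum.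

How much hangs on the level of theory? On the geometries optimised at B3LYP-D3(BJ)/def2-SVP, the saddle point's and those of the minima on both sides, the barrier in electronic energy above the reactant at its lowest located minimum in the gas phase comes to 15.7 kcal/mol at B3LYP-D3(BJ)/def2-SVP, 18.4 kcal/mol at B3LYP-D3(BJ)/def2-TZVP, 22.5 kcal/mol at M06-2X/6-311+G(d,p), 25.3 kcal/mol at ωB97X-D/def2-TZVP and 25.9 kcal/mol at ωB97M-V/def2-TZVP. Step by step, in electronic energy in the gas phase, the change from B3LYP-D3(BJ)/def2-SVP to B3LYP-D3(BJ)/def2-TZVP//B3LYP-D3(BJ)/def2-SVP raises the barrier, counted from the reactant at its lowest located minimum, by 2.7 kcal/mol. Going on, in electronic energy in the gas phase, the change from B3LYP-D3(BJ)/def2-SVP to M06-2X/6-311+G(d,p)//B3LYP-D3(BJ)/def2-SVP raises the barrier, counted from the reactant at its lowest located minimum, by 6.8 kcal/mol. Finally, in electronic energy in the gas phase, the change from B3LYP-D3(BJ)/def2-SVP to ωB97X-D/def2-TZVP//B3LYP-D3(BJ)/def2-SVP raises the barrier, counted from the reactant at its lowest located minimum, by 9.6 kcal/mol.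

Where does the step lead? The path shows a -27.0 kcal/mol reaction energy at B3LYP-D3(BJ)/def2-SVP in the gas phase, in electronic energy, between the minima at the two ends of the path. It also shows a -21.0 kcal/mol reaction energy at ωB97M-V/def2-TZVP//B3LYP-D3(BJ)/def2-SVP in the gas phase, in electronic energy, between the minima at the two ends of the path. The step has a -11.5 kcal/mol reaction energy at ωB97M-V/def2-TZVP//B3LYP-D3(BJ)/def2-SVP in the gas phase, in electronic energy, between the reactant and the product, each at its lowest located minimum. The blind forecast of -13.0 kcal/mol for the reaction energy in electronic energy between the reactant and the product, each at its lowest located minimum at ωB97M-V/def2-TZVP//B3LYP-D3(BJ)/def2-SVP in the gas phase turned out 1.5 kcal/mol too low, which counts as a hit.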